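In `FC(F)(F)Oc1cn[c:8]([N:9]=[N+:6]=[N-:4])[n:2]c1>>FC(F)(F)Oc1cn[c:8]2[n:9][n:6][n:4][n:2]2c1` one bond has to be made, N2-N4, and none has to be broken outright, while C8-N9 and N6-N4 change in order.

As drawn, from left to right, this step is an azide-tetrazole ring closure.

The reactant, `FC(F)(F)Oc1cn[c:8]([N:9]=[N+:6]=[N-:4])[n:2]c1`, is a pyrimidine ring with two substituents. The azide group is attached to C8 through N9 and runs as an unbranched chain of three nitrogens, N9, N6 and N4, with the formal positive charge on N6 and the formal negative charge on the terminal N4. C8 is the ring carbon that stands between the two ring nitrogens. One of these is N2; the other carries no label, and none of the listed bond changes touches it. In the drawn connectivity the two ring nitrogens are equivalent. N2 bears no substituent: its two neighbours are C8 and a ring carbon that carries hydrogen. N4 has N6 as its one neighbour. The second substituent, the trifluoromethoxy group, is bound through its oxygen to the ring carbon across from C8, three bonds away round the ring, and one ring carbon separates that position from N2. So this group stands on none of the reacting atoms, and the atoms next to them are ring atoms and the nitrogens of the azide chain.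

The product, `FC(F)(F)Oc1cn[c:8]2[n:9][n:6][n:4][n:2]2c1`, has two rings: the six-membered ring of the reactant and a new five-membered ring of one carbon and four nitrogens. Reactant and product are isomers, and a single molecule reacts with itself. Going round the new ring from C8, the atoms are N9, N6, N4 and N2, and C8 and N2 are the two atoms common to both rings. N2-N4 closes this ring, and N2 then has three ring neighbours. C8-N9, drawn as a single bond to the azide group in the reactant, gains double-bond character in the ring. N6-N4 joins the same two nitrogens in both drawings, and its computed bond order goes down. The drawn product carries no formal charges, and the trifluoromethoxy group stands on the same ring carbon as in the reactant.

Energies are electronic, at B3LYP-D3(BJ)/def2-SVP in the gas phase, counted from the minimum at the reactant end of the path; how far a bond has come means the share made of its change in Wiberg bond order between the path's two ends. 25.9 kcal/mol is the barrier, +8.2 kcal/mol the reaction energy. The saddle point has N2-N4 at 1.92 Å (bond order 0.49). The 382 steps of its class, computed alike, have a median of 36% for how far the forming bond has come at the saddle point, and eight of ten lie between 23% and 39%; here it is 40%: this step lies at the upper edge of that span, within a point of its end. Of these steps the half with a reaction energy of +0.9 kcal/mol or under has its saddle points at a median of 25%, the other half at 38%: in this class the bonds have come less far at the saddle points of the steps with the lower reaction energies; this step is of the half with the higher reaction energies. Three classes, computed alike and ordered by their median reaction energies, each with that median and, behind it, the median of how far the bonds have come at its saddle points: 410 steps of the kind a 1,3-dipolar cycloaddition of a nitrile sulfide to an alkene: -33.6 kcal/mol, 27%; 66 steps of the kind a transfer of two hydrogens from formic acid to a carbonyl group, drawn as one step: -17.7 kcal/mol, 42%; this step's own class, 382 steps: +0.9 kcal/mol, 36%. On a next step of this step's class allow for 13 points to either side of the class's median: eight of ten or more of its steps lie within that; less far the lower that next step's reaction energy. At the more reliable ωB97M-V/def2-TZVP the median reaction energy for this step's class would be about -5 kcal/mol in place of +0.9 kcal/mol, so over half of the steps counted for it are downhill, not uphill. At ωB97M-V/def2-TZVP the median reaction energy for the 1,3-dipolar cycloaddition of a nitrile sulfide to an alkene would be about -44 kcal/mol in place of -33.6 kcal/mol.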